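What exactly changes in this step, atom by atom, when I read it from the two structures alone?

Take the drawing first, and the groups on its reacting atoms: `O=[C:5]1[CH:7]=[C:1](c2cccc(Cl)c2)[CH2:3]1>>O=[C:5]=[CH:7][C:1](c1cccc(Cl)c1)=[CH2:3]`. As drawn, from left to right, this step is an electrocyclic ring opening of a cyclobutenone to a vinylketene.

The molecule on the left is a ring of four carbon atoms that holds one carbonyl group and one carbon-carbon double bond. C5 is the carbonyl carbon, and it carries the oxygen. Its two ring neighbours are C7, which bears one hydrogen, and C3, a methylene carbon. C7 is joined by the ring double bond to C1. C1 holds the aryl group, a phenyl ring with chlorine meta to the point of attachment, and its other ring bond goes to C3.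

The molecule on the right is an open chain. C5-C3 breaks, and the four-carbon ring is gone. C5-C7 rises to a double bond, which gives the ketene end: the oxygen, C5 and C7 stand in a row of cumulated double bonds. C7-C1 drops to a single bond. C1-C3 rises to a double bond, and C3 becomes a methylene end, with the aryl group on C1 beside it. No pair of atoms that was apart on the left is bonded on the right.

Electronic energies in the gas phase are used throughout; the geometries come from B3LYP-D3(BJ)/def2-SVP and stay the same at both levels; by reaction energy is meant the difference between the reactant and the product, each at its lowest located minimum. For this step the calculation gives a reaction energy of 0.1 kcal/mol at B3LYP-D3(BJ)/def2-SVP and of 0.9 kcal/mol at ωB97M-V/def2-TZVP: the reaction energy shifts by +0.8 kcal/mol. Within the class, over 919 counted steps, the same change of level shifts the reaction energy by +2.6 kcal/mol in the median, by +1.2 kcal/mol to +4.1 kcal/mol in eight of ten; this step is among those counted and lies under that span. For a further step of this class, the reaction energy at ωB97M-V/def2-TZVP is estimated as the one at B3LYP-D3(BJ)/def2-SVP plus 2.6 kcal/mol; the margin is 1.5 kcal/mol (how far the span above reaches from its median); the margin is on the shift between the two levels alone, not on how accurate either level is. Worked on this step, 0.1 kcal/mol plus 2.6 kcal/mol makes 2.7 kcal/mol; the value computed at ωB97M-V/def2-TZVP is 0.9 kcal/mol; the difference, 1.8 kcal/mol, is outside the margin.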